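`C[Si](C)(C)O/[C:5]([CH:8]=[CH2:3])=[CH:9]/[CH:4]=[CH:11]\[CH3:1]`

H1-C1 has to break on either path, and a new bond to H1 has to form at another carbon of the same molecule. The starting structure is `C=C/C(=C\C=C/C)O[Si](C)(C)C`, with its reacting atoms labelled in `C[Si](C)(C)O/[C:5]([CH:8]=[CH2:3])=[CH:9]/[CH:4]=[CH:11]\[CH3:1]`. Read along the chain: the methyl carbon C1, which carries H1, stands on C11. C11-C4 is a double bond, C4 is joined to C9, and C9-C5 is a double bond. C5 carries the oxygen of the trimethylsilyl ether and also the vinyl group C8-C3. The two computed paths send H1 to two different carbons, C3 and C5.

Which bonds change if H1 goes to C3? This is the one-seven hydrogen shift to EZ-alkenes, `C[Si](C)(C)O/[C:5]([CH:8]=[CH2:3])=[CH:9]/[CH:4]=[CH:11]\[CH3:1]>>C[Si](C)(C)O[C:5](=[CH:8]/[CH3:3])/[CH:9]=[CH:4]\[CH:11]=[CH2:1]`. H1-C3 forms and H1-C1 breaks. C1-C11, C4-C9 and C5-C8 each rise to a double bond, while C11-C4, C9-C5 and C8-C3 each drop to a single bond. The product is `[CH2:1]=[CH:11]/[CH:4]=[CH:9]\[C:5](=[CH:8]/[CH3:3])O[Si](C)(C)C`, in which C3 has become a methyl carbon.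

Which bonds change if H1 goes to C5? This is the one-five hydrogen shift to Z-alkene, `C=C/[C:5](O[Si](C)(C)C)=[CH:9]\[CH:4]=[CH:11]/[CH3:1]>>C=C[C@H:5](O[Si](C)(C)C)/[CH:9]=[CH:4]\[CH:11]=[CH2:1]`. H1-C5 forms and H1-C1 breaks. C1-C11 and C4-C9 each rise to a double bond, while C11-C4 and C9-C5 each drop to a single bond. The vinyl group on C5 keeps its double bond as drawn. The product is `[CH2:1]=[CH:11]/[CH:4]=[CH:9]\[C@H:5](C=C)O[Si](C)(C)C`, in which C5 carries hydrogen, oxygen and two carbon chains.

The paths thus share one starting structure, the loss of H1-C1 and the changes from C1 through to C9. They differ in the carbon that receives H1 and in whether the vinyl group takes part. Three questions are open. How far has each bond come at each saddle point? How high is each barrier? What in the geometry goes with the gap between the barriers?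

Start with the shift to C3. Its saddle point shows 1.36 Å for H1-C3 and 1.38 Å for H1-C1 at the transition state of the one-seven hydrogen shift to EZ-alkenes path. How far have these two bonds come in electronic terms? Bond orders are Wiberg bond orders in the IAO basis, at B3LYP-D3(BJ)/def2-SVP. H1-C3 stands at 49% of its change in bond order at the transition state of the one-seven hydrogen shift to EZ-alkenes path, and H1-C1 stands at 52% of its change in bond order.

Now the shift to C5. Its saddle point has 1.44 Å for H1-C5 and 1.44 Å for H1-C1 at the transition state of the one-five hydrogen shift to Z-alkene path. H1-C5 stands at 48% of its change in bond order, and H1-C1 stands at 53% of its change in bond order.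

How high are the two barriers? What follows is electronic energy at ωB97M-V/def2-TZVP on geometries from B3LYP-D3(BJ)/def2-SVP in the gas phase wherever nothing else is named, with each barrier counted from the reactant at its lowest located minimum. In the calculation, going from the one-five hydrogen shift to Z-alkene path to the one-seven hydrogen shift to EZ-alkenes path lowers the barrier in electronic energy above the reactant at its lowest located minimum at ωB97M-V/def2-TZVP//B3LYP-D3(BJ)/def2-SVP in the gas phase by 12.9 kcal/mol, from 43.7 kcal/mol to 30.8 kcal/mol. The one-seven hydrogen shift to EZ-alkenes path is favoured over the one-five hydrogen shift to Z-alkene path, of the paths computed.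

Where do the two products stand against the reactant? The reaction energy in electronic energy between the separate, relaxed molecules of the two sides at ωB97M-V/def2-TZVP//B3LYP-D3(BJ)/def2-SVP in the gas phase on the one-seven hydrogen shift to EZ-alkenes path, 1.7 kcal/mol, is lower than that on the one-five hydrogen shift to Z-alkene path, 10.2 kcal/mol.

The same two saddle points also carry energies from the geometry optimisation itself. The barrier in electronic energy above the reactant at its lowest located minimum at B3LYP-D3(BJ)/def2-SVP in the gas phase on the one-seven hydrogen shift to EZ-alkenes path, 24.7 kcal/mol, is lower than that on the one-five hydrogen shift to Z-alkene path, 42.2 kcal/mol.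

Is the transfer of H1 lopsided at either saddle point? At the transition state of the one-seven hydrogen shift to EZ-alkenes path, H1-C1 and H1-C3 are about equally far along, and H1-C1 and H1-C5 are about equally far along at the transition state of the one-five hydrogen shift to Z-alkene path. Where does each saddle point lie between its two ends? The transition state is central in both paths.

The one bond common to both paths as a breaking bond is H1-C1, and it can be set side by side in two ways. What of its share of change? The share of its change in bond order that H1-C1 has made at the transition state of the one-five hydrogen shift to Z-alkene path, 53%, and that at the transition state of the one-seven hydrogen shift to EZ-alkenes path, 52%, are about the same. What of its length? H1-C1 at the transition state of the one-five hydrogen shift to Z-alkene path, 1.44 Å, is longer than that bond at the transition state of the one-seven hydrogen shift to EZ-alkenes path, 1.38 Å.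

Does this distance go along with the barrier?

In this pair the lower barrier in electronic energy above the reactant at its lowest located minimum at ωB97M-V/def2-TZVP//B3LYP-D3(BJ)/def2-SVP in the gas phase goes with the shorter H1-C1 distance at the transition state.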